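Start with the rings. Here is molecule A: `C1CC[C@@H]([C@@H:4](C1)[C:5](=[O:3])[N:1]1[CH2:2]COC[CH2:6]1)C(=O)Nc1cc(Cl)cc(Cl)c1`. A cyclohexane ring sits at its centre, and two adjacent carbons of that ring each carry a carbonyl group. One carbonyl leads through an amide nitrogen to a dichlorophenyl ring; the other, at C5, is bonded to N1 of a morpholine ring. Now molecule B: `C1C([C@H:8]2c3c(C[CH2:7][N:12]2[C:13](=[O:9])[CH2:11][NH:10]C[C@@H](C)O)cccc3F)CCCC1`. Here a benzene ring bearing fluorine is fused to a ring that contains N12, and C8 of that ring carries a cyclohexyl ring. From N12 the carbonyl carbon C13 leads through C11 to N10, which bears a hydroxypropyl chain.

What moves? In each the step is a turn about the carbon-nitrogen bond of a tertiary amide. Each axis joins a carbonyl carbon to a ring nitrogen, and each nitrogen has two ring carbons beside it. The coordinates and energies were produced by a neural network potential, OrbMol v2. The two axes differ in their surroundings. In molecule A, C2 and C6 are both methylene carbons of the morpholine ring, and C5 carries the ring carbon C4. In molecule B, C7 is a methylene carbon, C8 bears the cyclohexyl and benzene rings, and C13 carries the methylene carbon C11.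

Begin with molecule A, and use the carbonyl oxygen as your landmark. Which ring carbon stands beside it? At the start C2 of molecule A stands on the side of O3, and at the end C6 does. What happens to the axis? C5-N1 of molecule A is 1.36 Å at the start, 1.44 Å in the transition structure and 1.36 Å at the end. Does anything else move? A turn about C4-C5 of molecule A comes with the motion. Now, what does this cost? Values are gas-phase electronic energy, counted from the starting form. The calculation finds a barrier of 15.2 kcal/mol for molecule A. One starting conformer of each molecule was followed. The end of molecule A lies 2.5 kcal/mol above the start. The potential was built to copy ωB97M-V with def2-TZVPD.

Turn to molecule B and ask the same question about its landmark. The side of O9 of molecule B is held by C7 at the start and by C8 at the end. At the saddle point C7 and C8 of molecule B straddle the carbonyl plane and lean away from O9. You can follow this with two torsion angles, one for each ring carbon on N12. At the transition state the torsion angle O9-C13-N12-C7 of molecule B comes to 105°; it is about 15° at the start and about -175° at the end. The dihedral angle O9-C13-N12-C8 of molecule B goes from about 170° at the start to -104° in the transition structure and to about -5° at the end. C13-N12 of molecule B moves from 1.37 Å through 1.43 Å in the transition state to 1.37 Å. At the start C13-O9 of molecule B is 1.22 Å, at the saddle point 1.20 Å, at the end 1.22 Å. Does the nitrogen keep its shape? The total of the bond angles around N12 of molecule B goes from 356° at the start to about 355° at the saddle and to 360° at the end. And the chain on C13? The group joined through C11-C13 of molecule B turns as well. The torsion angle N10-C11-C13-O9 of molecule B moves from about -100° through 140° at the transition state to about 105°. How far up does the path climb? You reach a saddle point 20.4 kcal/mol above the start for molecule B. The same path also carries a barrier of 16.5 kcal/mol for the way back of molecule B. Each molecule has a single located transition state here, and more may exist. The end of molecule B lies 3.9 kcal/mol above the start.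

Now set the two side by side. From molecule A to molecule B the barrier goes up by 5.2 kcal/mol. Look back at the drawings: the neighbours of N12 carry a cyclohexyl ring and a benzene ring, while those of N1 belong to the morpholine ring. These are different molecules, so a gap in barrier need not come from the axis alone.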